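`C/[CH:4]=[NH+:5]/[CH-:3]O.O1[CH2:7][CH2:9]1`

Two carbon-carbon bonds have to be made in this case, C3-C7 and C4-C9, and one has to be given up, C7-C9. The partners are `C/[CH:4]=[NH+:5]/[CH-:3]O` and `O1[CH2:7][CH2:9]1`. In the former, C3 carries a hydroxyl group and a formal negative charge, N5 carries the formal positive charge, and C4 carries a methyl group; the three atoms form a chain with N5 in the middle. In the latter, C7 and C9 are the two methylene carbons of a three-membered ring, each also bonded to the ring oxygen. The product is `C[CH:4]1[NH:5][CH:3](O)[CH2:7]O[CH2:9]1`, a six-membered ring. Its connectivity shows what is unusual here: the oxygen keeps both of its bonds to carbon, and the link between the two methylene groups is the one that opens. C3 is joined to C7 and C4 to C9, so the oxygen ends up as a bridge between C7 and C9 in the new ring.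

The drawn structures leave several matters open. Does the path pass through an intermediate? Where on it does the transition state lie, and how high? How far have the three bond changes come at that point?

Some conventions are needed for the discussion: by bond order is meant the Wiberg bond order in the IAO basis, and the level is B3LYP-D3(BJ)/def2-SVP in the gas phase and the energies are given in electronic energy, unless something else is named; a barrier is counted from the complex of the two partners.

On the shape of the path, the path runs in one stage. As to the position of the saddle point, the transition state comes at 31% of the stretch of the path in which the bonds change, and judged by how far the bond changes have come, the transition state is early. The height obtained for it is a barrier in electronic energy above the complex of the two partners at B3LYP-D3(BJ)/def2-SVP in the gas phase that comes to 36.9 kcal/mol. A single-point evaluation on the same geometry yields a barrier in electronic energy above the complex of the two partners at ωB97M-V/def2-TZVP//B3LYP-D3(BJ)/def2-SVP in the gas phase that comes to 37.9 kcal/mol.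

The next question concerns the relative progress of the bonds at the saddle point. For the two forming bonds the calculation finds that C4-C9 and C3-C7 are about equally far along at the transition state. For the opening ring bond and one of the forming bonds, C7-C9 and C4-C9 are about equally far along at the transition state. The comparison of C7-C9 with C3-C7 is left unsettled by the calculation, and nothing is claimed about it in this discussion.

Beyond the saddle point, the quantities worth inspecting are the separation of the two methylene carbons and the two contacts to the chain ends. Here, 49% into the stretch of the path in which the bonds change, the electronic energy at B3LYP-D3(BJ)/def2-SVP in the gas phase stands at 24.1 kcal/mol above the complex of the two partners; C3-C7 is 2.15 Å long (bond order 0.61), C4-C9 is 2.10 Å long (0.66), C7-C9 is 1.96 Å long (0.24).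

What remains to be examined is the product end of the stretch, where the question is how close the two new bonds have come to ordinary single-bond lengths and what is left between C7 and C9. At that end, 97% into that stretch the energy stands at -43.6 kcal/mol; C3-C7 is 1.80 Å long (bond order 0.87), C4-C9 is 1.67 Å long (0.94), C7-C9 is 2.29 Å long (0.01).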